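`CC(=O)/[CH:7]=[N+:5](/C)[O-:4].C1[CH:9]=[CH:1]1`

Start with the bonds. C7-C9 forms. O4-C1 forms. Those are the two new bonds, and nothing is marked as breaking outright.

Now the molecules. One partner is `CC(=O)/[CH:7]=[N+:5](/C)[O-:4]`. C7 is double-bonded to N5, N5 carries the positive formal charge and a methyl group, and O4 carries the negative one. An acetyl group hangs on C7. The other partner is `C1[CH:9]=[CH:1]1`, a three-membered ring with its double bond between C9 and C1. The product is `CC(=O)[C@H:7]1[N:5](C)[O:4][C@@H:1]2C[C@H:9]12`.

I read the product against the reactants. C7-N5 drops to a single bond. C9-C1 drops to a single bond. The drawn product holds a five-membered ring fused to the three-membered ring, which stays intact. I count the atoms that take part: C7, N5, O4, C1, C9. At the transition state these reacting atoms form a ring of five, and its shape is endo, with the acetyl carbonyl group s-trans to the C7-N5 double bond.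

What is open? Where on the path does the transition state lie? How high is it? How far have the two new bonds come there? Does the change run in one stage or in several?

I need conventions before any number. For the energies, the level is B3LYP-D3(BJ)/def2-SVP in the gas phase and the energies are given in electronic energy, unless something else is named; a barrier is counted from the complex of the two partners. For the bonds, the charges are IAO charges and the bond orders are of Wiberg's kind, in the IAO basis.

Now I walk the path from the reactant end. I stop at a point on the climb and look at the two gaps between the partners, the carbon-carbon one and the oxygen-carbon one. 25% into the stretch of the path in which the bonds change, the electronic energy at B3LYP-D3(BJ)/def2-SVP in the gas phase stands at 6.8 kcal/mol above the complex of the two partners; C7-C9 is 2.45 Å long (bond order 0.15), O4-C1 is 2.31 Å long (0.17).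

I commit to that and move on. Next thing to find is the top. In the calculation, the transition state lies at 41% of the stretch of the path in which the bonds change. How does that place rank when I go by the bonds? Judged by how far the bond changes have come, the transition state is early.

Which of the two new bonds has come further at that spot? The computed bond orders say that at the transition state, C7-C9 and O4-C1 are about equally far along.

And the shape of the whole change? Along the path the bonds change in one stage.

Now the height. The top of the path stands for a barrier of 8.7 kcal/mol in electronic energy above the complex of the two partners at B3LYP-D3(BJ)/def2-SVP in the gas phase. On the same geometry, the second level yields a barrier of 11.0 kcal/mol in electronic energy above the complex of the two partners at ωB97M-V/def2-TZVP//B3LYP-D3(BJ)/def2-SVP in the gas phase.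

One stop is left, the product end. I look at the same two contacts again, and at the energy beside them. 100% into the stretch of the path in which the bonds change, the electronic energy at B3LYP-D3(BJ)/def2-SVP in the gas phase stands at 34.0 kcal/mol below the complex of the two partners; C7-C9 is 1.58 Å long (bond order 0.93), O4-C1 is 1.51 Å long (0.92).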